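Let us start with what the drawing shows. The reactant is `N[C:2](N)=[C:1](O)[N:8]=[CH2:4]`. C2 carries two amino groups and is drawn with a double bond to C1. C1 carries a hydroxyl group and a single bond to N8, and N8 is drawn with a double bond to C4, a methylene end with nothing but hydrogens on it. The product is `N[C:2]1(N)[CH2:4][N:8]=[C:1]1O`, a ring of four atoms. C2-C4 forms. C1-C2 drops to a single bond. C1-N8 rises to a double bond. C4-N8 drops to a single bond. The reacting atoms themselves make up the ring of four at the transition state.

What would one say without any number at hand? The forecaster reasoned that one bond forms while none breaks, so the path should run as a single event. The forecaster pictured C2 as a nucleophilic carbon attacking an electrophilic C4 (probably a mistake, since the two amino groups push electron density toward C1 and C4 and leave C2 the electron-poor end), and it reasoned that this polar character should bring the barrier down. Against that, the forecaster argued that the small ring and the loss of the extended chain should make the closure costly. It reasoned that the product would lie above the reactant, so the transition state should come late.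

Now we walk along the path, and we need our conventions on the board. For the energies, unless something else is named, an energy here is an electronic energy at B3LYP-D3(BJ)/def2-SVP in the gas phase, and a barrier is counted from the minimum at the reactant end of the path. For the bonds, bond orders are Wiberg bond orders in the IAO basis.

The thing to watch is the distance between the two chain ends, C2 and C4. Where does the top of the path lie? The calculation finds that the transition state comes at 36% of the stretch of the path in which the bonds change. Looking at the two ends at the top, the calculation gives that at 36% of the stretch of the path in which the bonds change the electronic energy at B3LYP-D3(BJ)/def2-SVP in the gas phase is 37.9 kcal/mol above the minimum at the reactant end of the path, with C2-C4 at 2.20 Å (bond order 0.48). As for the new bond's own progress, C2-C4 reaches half of its change at 40% of the stretch of the path in which the bonds change.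

Beyond the top we keep our eyes on the same pair of atoms, now on the product side. The calculation gives that at 76% of the stretch of the path in which the bonds change the electronic energy at B3LYP-D3(BJ)/def2-SVP in the gas phase is 23.9 kcal/mol above the minimum at the reactant end of the path, with C2-C4 at 1.76 Å (bond order 0.83).

So how high is the climb? The path's own level gives a 37.9 kcal/mol barrier in electronic energy above the minimum at the reactant end of the path at B3LYP-D3(BJ)/def2-SVP in the gas phase. A single-point refinement on the same geometries gives a 34.4 kcal/mol barrier in electronic energy above the minimum at the reactant end of the path at ωB97M-V/def2-TZVP//B3LYP-D3(BJ)/def2-SVP in the gas phase.

That leaves the three guesses to settle. On the height: the blind forecast of 31.0 kcal/mol for the barrier in electronic energy above the minimum at the reactant end of the path at B3LYP-D3(BJ)/def2-SVP in the gas phase came out 6.9 kcal/mol too low. On the place of the top: the blind forecast that the transition state would be late does not hold: judged by how far the bond changes have come, the transition state is central. On the course of the path: the forecast that the path would run in one stage holds: along the path the bonds change in one stage.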